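`C=CC[N+:1](=[CH2:9])[O-:6].C1CC1[CH:8]=[CH2:3]>>C=CC[N:1]1[CH2:9][C@H:8](C2CC2)[CH2:3][O:6]1`

`C=CC[N+:1](=[CH2:9])[O-:6].CC(=O)O[CH:8]=[CH2:3]>>C=CC[N:1]1[CH2:9][C@@H:8](OC(C)=O)[CH2:3][O:6]1`

Read from left to right, both reactions drawn here are of one class: each is a 1,3-dipolar cycloaddition of a nitrone to an alkene.

The same nitrone goes into both reactions: N1 carries an allyl group, the methylene carbon C9 is double-bonded to N1, and O6 sits on N1 with a negative charge, against the positive charge on N1. The allyl group's own double bond takes no part as drawn. The partner in each case is an alkene with a bare methylene end, C3, and a carbon, C8, that bears one hydrogen and the group. Two bonds form, the same two in both reactions: C9-C8 closes between the nitrone carbon and the substituted alkene carbon, and O6-C3 closes between the nitrone oxygen and the methylene end. C9-N1 drops to a single bond, and C8-C3 drops to a single bond. The one change sits on C8, an atom that gains a bond. In the cyclopropyl member, C8 holds a three-membered carbon ring, joined through one ring carbon. In the acetoxy member, C8 holds the oxygen of an acetate ester group. Each product is a saturated five-membered ring of N1, C9, C8, C3 and O6, with the allyl group on N1 and the member's group on C8.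

A gap is called only where it is larger than 1.0 kcal/mol; all barriers here are electronic energies in the gas phase; no structure is optimised anew for either level: the geometries are those of B3LYP-D3(BJ)/def2-SVP; both members' barriers are counted from the separated molecules. At B3LYP-D3(BJ)/def2-SVP one finds a barrier of 9.1 kcal/mol for the cyclopropyl member and of 6.6 kcal/mol for the acetoxy member: the two lie 2.5 kcal/mol apart, and the acetoxy member has the lower barrier. The cyclopropyl member comes to a barrier of 14.3 kcal/mol at ωB97M-V/def2-TZVP, the acetoxy member to one of 12.0 kcal/mol; the gap is 2.3 kcal/mol, and the lower barrier is the acetoxy member's. Going from B3LYP-D3(BJ)/def2-SVP to ωB97M-V/def2-TZVP, the barrier of the cyclopropyl member moves by +5.2 kcal/mol, that of the acetoxy member by +5.4 kcal/mol; taken as the acetoxy member's barrier less the cyclopropyl member's, the gap is -2.5 kcal/mol at B3LYP-D3(BJ)/def2-SVP and -2.3 kcal/mol at ωB97M-V/def2-TZVP, a move of 0.2 kcal/mol. For the 153 pairs counted in this class, which 197 reactions make up, the same change of level moves a barrier by 5.3 kcal/mol in the median and a pair's gap by 0.6 kcal/mol, sizes without sign; eight of ten gaps move by 1.2 kcal/mol or less; the order that is called at B3LYP-D3(BJ)/def2-SVP, in 94 pairs, stands at ωB97M-V/def2-TZVP in 70, is turned round in none and is too close to call in 24; the count holds this pair too. With a further pair of the class in view, carry the gap over from B3LYP-D3(BJ)/def2-SVP to ωB97M-V/def2-TZVP unchanged and allow 1.2 kcal/mol, which covers eight cases of ten; a barrier by itself moves by 5.3 kcal/mol in the median, at least twice as far as a gap (0.6 kcal/mol); these numbers leave aside how near either level comes to the truth. This pair's own move of the gap, 0.2 kcal/mol, lies within the 1.2 kcal/mol of eight in ten; the order of the two holds, with the acetoxy member the lower at B3LYP-D3(BJ)/def2-SVP as at ωB97M-V/def2-TZVP.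

How often such an estimate holds was counted on some computed cases of the class; for further cases it may hold less often.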